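Break one ring bond of this small ketone: which alkene comes with the lower barrier, the Z-alkene or the E-alkene?

Begin with the drawings, as you always should. One way to draw the reaction is the Z-alkene path: `O=[C:6]1[CH:4]=[C:7](C(F)(F)F)[C@@H:1]1OC(F)(F)F>>O=[C:6]=[CH:4]/[C:7](C(F)(F)F)=[CH:1]/OC(F)(F)F`. The other is the E-alkene path: `O=[C:6]1[CH:4]=[C:7](C(F)(F)F)[C@H:1]1OC(F)(F)F>>O=[C:6]=[CH:4]/[C:7](C(F)(F)F)=[CH:1]\OC(F)(F)F`.

Now take the reactant apart with me. It holds a four-membered ring. Its atoms are C6, C4, C7 and C1. C6 carries the ketone oxygen. C4 carries one hydrogen and is double-bonded to C7, and C7 bears the trifluoromethyl group. C1 is joined to C6 and C7, with one hydrogen and the trifluoromethoxy group on it.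

What has to happen? On both paths, C6-C1 breaks and the ring opens. Then read the other bonds across the arrow. C6-C4 rises to a double bond, and with the oxygen on C6 that makes a ketene. C7-C1 rises to a double bond. C4-C7 drops to a single bond. You end with an open chain.

Where, then, is the fork? The bonds are the same on both paths, and the paths go by the names of their products, `O=[C:6]=[CH:4]/[C:7](=[CH:1]/OC(F)(F)F)C(F)(F)F` and `O=[C:6]=[CH:4]/[C:7](=[CH:1]\OC(F)(F)F)C(F)(F)F`. Compare those two drawings at the C7-C1 double bond: one is Z and the other is E. The two reactants as drawn are mirror images, differing in handedness at C1, but either enantiomer can take either path.

That leaves you with three open questions. How high is the barrier on each path? Where does each transition state stand on its path? And what charge do the two carbons of the breaking bond carry at each transition state?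

Take the energies now. Here the level is ωB97M-V/def2-TZVP//B3LYP-D3(BJ)/def2-SVP in the gas phase, energies are told in electronic energy and a barrier is measured from the reactant at its lowest located minimum, save where something else is named. In the calculation, from the E-alkene path to the Z-alkene path the barrier in electronic energy above the reactant at its lowest located minimum at ωB97M-V/def2-TZVP//B3LYP-D3(BJ)/def2-SVP in the gas phase goes down by 9.8 kcal/mol, from 35.0 kcal/mol to 25.2 kcal/mol. With both barriers on the table, the Z-alkene path is favoured over the E-alkene path, of the paths computed.

What about the energy of the products? Here the computed result is that the reaction energy in electronic energy between the reactant and the product, each at its lowest located minimum at ωB97M-V/def2-TZVP//B3LYP-D3(BJ)/def2-SVP in the gas phase on the Z-alkene path, -2.5 kcal/mol, is higher than that on the E-alkene path, -7.7 kcal/mol.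

Next come the transition states themselves. The bond orders are of Wiberg's kind, in the IAO basis and the charges are IAO charges, at B3LYP-D3(BJ)/def2-SVP. Where does each one stand? The Z-alkene transition state is central, while the E-alkene transition state is late.

How far does the gap hang on the method used for the energies? Set this beside the figures you already have: the barrier in electronic energy above the reactant at its lowest located minimum at B3LYP-D3(BJ)/def2-SVP in the gas phase on the Z-alkene path, 21.9 kcal/mol, is lower than that on the E-alkene path, 31.9 kcal/mol.

Now go to the two carbons that part company at C6-C1. What does C1 carry at each transition state? The charge on C1 at the E-alkene transition state, -0.06 e, is more negative than that at the Z-alkene transition state, -0.03 e. And C6, the carbon that keeps the oxygen? The charge on C6 at the Z-alkene transition state, 0.39 e, is more negative than that at the E-alkene transition state, 0.43 e.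

Does the charge on C6 at the transition state go along with the barrier here?

In this pair the lower barrier in electronic energy above the reactant at its lowest located minimum at ωB97M-V/def2-TZVP//B3LYP-D3(BJ)/def2-SVP in the gas phase goes with the less positive charge on C6 at the transition state.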